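We put the two structures side by side, and the forecaster thought at once of a ring opening that should cost a great deal. The reactant `C[C:7]1=[C:8](C)[NH:2][CH:6](O)[CH2:9]1` is a five-membered ring that carries a hydroxyl group on C6 and a hydrogen on N2. The product `[CH2:9]=[C:7](C)/[C:8](C)=[NH+:2]\[CH-:6]O` is an open chain with a formal positive charge on N2 and a formal negative charge on C6. Written with labels, the whole step is `C[C:8]1=[C:7](C)[CH2:9][CH:6](O)[NH:2]1>>C/[C:8]([C:7](C)=[CH2:9])=[NH+:2]/[CH-:6]O`.

Let us read what the drawing demands. The ring bond C6-C9 breaks, and that is the only bond drawn as lost. C9-C7 rises to a double bond, so C9 ends as a terminal methylene carbon. C8-C7 drops to a single bond, and C8-N2 rises to a double bond. The five reacting atoms are the five ring atoms themselves.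

Now the forecaster's line of thought. The forecaster reasoned that the electrons of the cleaving bond would move toward C6, and that the positive nitrogen next to it would stabilise the carbanionic carbon. It reasoned that a charge-separated product with nothing around it to help should sit high above the closed ring. The forecaster argued that opening this ring would release nothing that could drive the cleavage. The methyl groups and the hydroxyl group were expected to help only mildly. From this the forecaster concluded that the barrier should equal the cost of reaching the product plus some extra. The forecaster pictured a transition state close to the product in geometry and in energy, and that is where the guess on its position along the opening came from. For the breaking bond it reasoned that the distance should be the one at which a carbon-carbon bond forms in a six-electron ring closure.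

We turn to the geometry of the calculation. It starts with C6-C9 at 1.54 Å at the reactant end of the path and arrives at C6-C9 at 2.60 Å at the transition state. Before we read the electronic side, one convention: by bond order is meant the Wiberg bond order in the IAO basis, by charge the IAO charge, at B3LYP-D3(BJ)/def2-SVP. The calculation gives a bond order of 0.33 for C6-C9 at the transition state, and C6-C9 has made 79% of its change in bond order. Around the former ring it gives a bond order of 1.26 for C6-N2, a bond order of 1.50 for C9-C7 and a bond order of 1.37 for C8-C7. As for the course of the path, along the path the bonds change in one stage. Where does the charge go? On the carbon bearing the hydroxyl group the calculation finds C6 with a charge of 0.20 e at the reactant end of the path and then C6 with a charge of 0.05 e at the transition state. On the methylene carbon it finds C9 with a charge of -0.26 e at the reactant end of the path and then C9 with a charge of -0.37 e at the transition state.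

How high is the climb? A convention again: barriers are counted from the minimum at the reactant end of the path; unless something else is named they are given in electronic energy, in the gas phase, at ωB97M-V/def2-TZVP//B3LYP-D3(BJ)/def2-SVP. For the climb the calculation gives a barrier of 62.2 kcal/mol in electronic energy above the minimum at the reactant end of the path at ωB97M-V/def2-TZVP//B3LYP-D3(BJ)/def2-SVP in the gas phase. For the open chain it gives a reaction energy of 57.6 kcal/mol in electronic energy between the minima at the two ends of the path at ωB97M-V/def2-TZVP//B3LYP-D3(BJ)/def2-SVP in the gas phase. Across the methods, the same saddle point gives a barrier in electronic energy above the minimum at the reactant end of the path in the gas phase of 53.7 kcal/mol at B3LYP-D3(BJ)/def2-SVP, 60.1 kcal/mol at M06-2X/def2-TZVP and 62.2 kcal/mol at ωB97M-V/def2-TZVP.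

Now we go through the items one at a time. On the position of the transition state: the blind forecast that the transition state would be late holds: this is a late transition state. On the length of the breaking bond: the blind forecast of 2.20 Å for C6-C9 at the transition state came out 0.40 Å too short. On the barrier: the blind forecast of 47.0 kcal/mol for the barrier in electronic energy above the minimum at the reactant end of the path at ωB97M-V/def2-TZVP//B3LYP-D3(BJ)/def2-SVP in the gas phase came out 15.2 kcal/mol too low.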